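Read as drawn, `Fc1ccccc1[C:7]#[N+:1][S-:3].CCO[C:4]#[CH:5]>>CCO[c:4]1[s:3][n:1][c:7](-c2ccccc2F)[cH:5]1` places a fluorophenyl ring on C7, which is triply bonded to N1, and N1 bears S3. An ethoxy group sits on C4, and C5, its neighbour across the triple bond, carries a single hydrogen. The step drawn here, read from left to right, is a 1,3-dipolar cycloaddition of a nitrile sulfide to an alkyne. Partner A is `Fc1ccccc1[C:7]#[N+:1][S-:3]`, which bears N1, S3 and C7, and partner B is `[CH:5]#[C:4]OCC`, which bears C4 and C5. Two bonds have to form, C7-C5 and S3-C4. The product is drawn with a five-membered ring that bears the ethoxy and fluorophenyl groups. In the discussion that follows, by bond order is meant the Wiberg bond order in the IAO basis, by charge the IAO charge, at B3LYP-D3(BJ)/def2-SVP.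

The forecaster reasoned that the ether oxygen would push electron density onto C5. It reasoned that C7 would be the electrophilic end of partner A. Electron flow from C5 to C7 was expected to dominate the step, so C7-C5 should be the more developed bond at the transition state, with S3-C4 lagging. The forecaster argued that sulfur would form its bond over a long distance. The S3-C4 separation should thus exceed the C7-C5 separation at the transition state. The forecaster judged that the complementary polarization of the partners would ease the climb from the complex. Some entropic cost should remain in reaching the tight cyclic arrangement.

The path runs in one stage. The optimised saddle point has a single imaginary frequency of 384i cm-1 and lengths of 2.33 Å for C7-C5 and 2.71 Å for S3-C4 at the transition state. Toward the product the same two bonds settle at a C7-C5 distance of 1.44 Å at the product end of the path and an S3-C4 distance of 1.75 Å. For the carbon-carbon contact, the blind forecast of 2.25 Å for C7-C5 at the transition state was 0.08 Å too short, which counts as a hit. The forecast of 2.55 Å for S3-C4 was 0.16 Å too short.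

How far has each bond come at this point? The bond order of C7-C5 at the transition state, 0.22, and that of S3-C4, 0.21, are about the same. The two multiple bonds carry a bond order of 2.17 for C7-N1 at the transition state and a bond order of 2.50 for C5-C4. The two forming bonds have made 18% of their change in bond order on average, and the saddle point is early. The blind forecast that C7-C5 would be further along than S3-C4 at the transition state does not hold: S3-C4 and C7-C5 are about equally far along at the transition state. Turning to the motion at the saddle point, C7-C5 makes up 75% of the stretching of the two forming bonds in the imaginary mode, and S3-C4 makes up 25% of the stretching of the two forming bonds in the imaginary mode.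

Energies come next, and unless something else is named, an energy here is a free energy (harmonic, 1 atm) at ωB97M-V/def2-TZVP on geometries from B3LYP-D3(BJ)/def2-SVP in the gas phase, and a barrier is counted from the complex of the two partners. What does it cost to bend each partner into shape? The electronic distortion energy of partner B at B3LYP-D3(BJ)/def2-SVP in the gas phase, 8.3 kcal/mol, is smaller than that of partner A, 12.8 kcal/mol. Against that cost stands an electronic interaction energy of -12.8 kcal/mol between the two distorted partners at the transition state at B3LYP-D3(BJ)/def2-SVP in the gas phase.

How high is the barrier itself? Keeping the structures of the saddle point and of the minima on both sides as B3LYP-D3(BJ)/def2-SVP gave them, the barrier in free energy (harmonic, 1 atm) above the complex of the two partners in the gas phase is 18.8 kcal/mol at B3LYP-D3(BJ)/def2-SVP, 18.8 kcal/mol at B3LYP-D3(BJ)/def2-TZVP, 21.3 kcal/mol at M06-2X/6-311+G(d,p), 21.5 kcal/mol at ωB97X-D/def2-SVP and 20.2 kcal/mol at ωB97M-V/def2-TZVP. The blind forecast of 17.0 kcal/mol for the barrier in free energy (harmonic, 1 atm) above the complex of the two partners at ωB97M-V/def2-TZVP//B3LYP-D3(BJ)/def2-SVP in the gas phase was 3.2 kcal/mol too low. On the solvent question, going from the gas phase to the SMD (solvation model based on density) continuum model of acetonitrile at B3LYP-D3(BJ)/def2-SVP, in electronic energy, raises the barrier, counted from the separated molecules, by 2.0 kcal/mol.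

Where does the step end? The path closes with a reaction energy of -75.5 kcal/mol in free energy (harmonic, 1 atm) between the minima at the two ends of the path at ωB97M-V/def2-TZVP//B3LYP-D3(BJ)/def2-SVP in the gas phase.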